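Bonds first, read straight off this step: `CN1CCC2(CC1)C[C:8](=[O:1])CO2.[FeH2:3]<-1<-2(<-[P:6](CC[NH:7]1CC[P:5]2(C(C)C)C(C)C)(C(C)C)C(C)C)<-[C-]#[O+]>>CN1CCC2(CC1)C[C@H:8]([O-:1])CO2.[FeH+:3]<-1<-2(<-[NH:7](CC[P:6]2(C(C)C)C(C)C)CC[P:5]1(C(C)C)C(C)C)<-[C-]#[O+]`. In the drawing C8-H3a forms while Fe3-H3a breaks. As drawn, the step is a hydride transfer from iron to a carbonyl carbon, which gives an ion pair. The ligands on Fe3 at the start include carbon monoxide and an amine pincer with two diisopropylphosphino arms. Fe3 also carries H3b as a hydride, and N7 of the pincer carries H7. On the other partner, C8 bears O1 as a ketone in a five-membered ring that holds a ring oxygen, and that ring is spiro-joined to a piperidine with a methyl group on its nitrogen. Behind energies and structures stands OrbMol v2, a neural network potential. The complex was taken as a singlet at all three points. At the start the two molecules form a single complex.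

The forecaster saw the drawing, the kind of step, the method and a note on the starting form, and no number. The forecaster reasoned that each hydride on iron strongly weakened the bond to the other, which left H3a unusually hydridic and easy to release. It judged the metal electron-rich, with the phosphine arms and the amine as good donors and carbon monoxide as the only real acceptor, and it expected H3b to stabilise the cation left behind. It reasoned that C8 was a fairly good electrophile with little hindrance, held in a strained ring beside an inductively withdrawing oxygen. It expected H7 to hydrogen-bond to O1 as charge built there, guiding the approach and largely offsetting the cost of separating charge. The forecaster judged the step modestly uphill, as only this contact and the attraction between the ions screened the charges in the gas phase. It placed the barrier clearly above the end, reasoning that the bonds reorganised before the ion pair fully settled. It expected a somewhat late saddle point for an uphill step, with C8-H3a still well above a normal bond.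

OrbMol v2 approximates ωB97M-V/def2-TZVPD; a small network trained at that level on like steps corrected its electronic energies. Zero-point energy is missing from the electronic energies, and a hydrogen moves in this step. The zero is the starting minimum, in gas-phase electronic energy. The step passes through a saddle point 7.8 kcal/mol above the start. One arrangement and conformer of the partners was followed, and a lower one may exist. The guess for the barrier, 10.0 kcal/mol, lay 2.2 kcal/mol too high. The end lies 3.0 kcal/mol above the start, which leaves 4.8 kcal/mol for the reverse step. The guess for the end minus the start, 6.0 kcal/mol, proved 3.0 kcal/mol too high.

Now the geometry of the moving hydride. C8-H3a is 1.65 Å in the transition state, and the guess of 1.55 Å for C8-H3a in the transition structure came out 0.10 Å too short. At the transition state Fe3-H3a is 1.66 Å, and for Fe3-H3a in the transition state the guess was 1.72 Å, 0.06 Å too long. Then the contact between the partners. O1···H7 comes to 1.82 Å at the transition state, and N7-H7 comes to 1.03 Å in the transition state. O1-C8 is 1.25 Å in the transition structure. Next, the bonds on iron that stay in place. Fe3-H3b stands at 1.55 Å in the transition state, and Fe3-N7 comes to 2.07 Å at the saddle point. At the saddle point Fe3-P6 comes to 2.21 Å, and Fe3-P5 is 2.19 Å at the saddle point. No bond lengths are given for the start and the end, as too few were checked. The step ends at an ion pair, in which O1 is held by H7 on N7, and at the end H3a still bridges to Fe3, though the drawing shows no bond. Only this one step of the cycle was computed.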